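The question: for the reaction `N#C[C:3]1=[C:7](C#N)[C@@:2]2(C3CC3)[CH:5]=[CH:8][C@@H:6]1[CH2:1][CH2:10]2>>N#C[c:3]1[c:7](C#N)[c:2](C2CC2)[cH:5][cH:8][cH:6]1.[CH2:1]=[CH2:10]`, trace the path from the reactant end to the product end and state how high the barrier is.

The step drawn here, read from left to right, is a retro-Diels-Alder loss of an alkene from a bicyclooctadiene to an arene.

The answer begins at the reactant end of the path, with all the drawn bonds of the bicycle in place. C2 and C6 are its two bridgeheads, and three bridges join them. One bridge is the pair C7 and C3, doubly bonded to each other, each carrying a cyano group. Another is the pair C5 and C8, also doubly bonded. The third is the saturated pair C10 and C1. C2 has four carbon neighbours: C7, C5, C10 and a carbon of the cyclopropyl group. C6 has three carbon neighbours, C3, C8 and C1, and one hydrogen.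

The drawing shows what has to change. C2-C10 and C6-C1 break, and these are the two bonds that go. The pair C1 and C10 leaves as `[CH2:1]=[CH2:10]`, and C1-C10 rises to a double bond. The ring of C2, C7, C3, C6, C8 and C5 has six atoms and stays closed, and it becomes the arene `N#C[c:3]1[cH:6][cH:8][cH:5][c:2](C2CC2)[c:7]1C#N`. C2-C7, C2-C5, C3-C6 and C6-C8 are single bonds in the reactant and ring bonds of the arene in the product. The cyclopropyl group and both cyano groups stay on their carbons.

The level is B3LYP-D3(BJ)/def2-SVP in the gas phase and the energies are given in electronic energy, unless something else is named; a barrier is counted from the minimum at the reactant end of the path. The charges are IAO charges and the bond orders are of Wiberg's kind, in the IAO basis.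

How long are C2-C10 and C6-C1 on the way up? 26% into the stretch of the path in which the bonds change, the electronic energy at B3LYP-D3(BJ)/def2-SVP in the gas phase stands at 22.4 kcal/mol above the minimum at the reactant end of the path; C2-C10 is 1.98 Å long (bond order 0.67), C6-C1 is 1.86 Å long (0.74).

Where does the transition state lie? The transition state lies at 44% of the stretch of the path in which the bonds change.

How high is the barrier? The calculation arrives at a barrier in electronic energy above the minimum at the reactant end of the path at B3LYP-D3(BJ)/def2-SVP in the gas phase that comes to 28.2 kcal/mol. Beside it the calculation places a barrier in electronic energy above the minimum at the reactant end of the path at ωB97M-V/def2-TZVP//B3LYP-D3(BJ)/def2-SVP in the gas phase that comes to 34.7 kcal/mol.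

How far have the bond changes come at the transition state? Judged by how far the bond changes have come at the transition state, 51% on average (under 40% early, over 60% late), the transition state is central; the per cent of the stretch says where it lies on the way, which is another measure. The path runs in one stage.

What remains of C2-C10 and C6-C1 beyond the transition state? 98% into the stretch of the path in which the bonds change, the electronic energy at B3LYP-D3(BJ)/def2-SVP in the gas phase stands at 9.1 kcal/mol above the minimum at the reactant end of the path; C2-C10 is 2.61 Å long (bond order 0.05), C6-C1 is 2.62 Å long (0.05). The point at 98% of that stretch is not the path's end: its energy stands 13.4 kcal/mol above the minimum at the product end of the path. For the step, the calculation finds a -4.3 kcal/mol reaction energy in electronic energy between the minima at the two ends of the path at B3LYP-D3(BJ)/def2-SVP in the gas phase.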